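Note to self on the methylthio furan plus nitroso case. What the forecaster could see: the two drawn reactants, the drawn product, the list of bonds that change, and the name of the method and medium. What it did not see: any energy, any length, any bond order from the calculation.

The structures, before anything else. For the names, partner A is `CS[c:1]1[cH:8][cH:9][cH:2]o1`, which bears C1, C2, C8 and C9, and partner B is `C[N:3]=[O:4]`, which bears N3 and O4. Partner A is a five-membered ring with one ring oxygen, and C1 carries the methylthio group while C2 carries only hydrogen. Partner B is a nitrogen-oxygen double bond with a methyl group on N3. In the product `CS[C@@:1]12[CH:8]=[CH:9][C@@H:2]([O:4][N:3]1C)O2` there are two new bonds: C1-N3 forms and C2-O4 forms. The ring oxygen of partner A ends up as a bridge between C1 and C2 in the drawn bicycle. As drawn, C8-C9 rises to a double bond. C1-C8 drops to a single bond, and C9-C2 drops to a single bond as well. N3-O4 drops to a single bond too. The reacting atoms C1, C8, C9, C2, O4 and N3 make a ring of six at the transition state, and the path treated here is the exo one.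

Now the forecast, retold briefly. The forecaster reasoned that the sulfur lone pairs push electron density into the four-carbon unit of the furan, and it reasoned that this should make the furan a better match for the nitroso group. It thought nitroso compounds to be very reactive in this kind of ring closure, so the climb from the separated molecules was expected to be small. The forecaster argued that sulfur would stabilise positive charge building on the carbon it sits on, and that the nitroso nitrogen would be the more electrophilic end. The new bond to nitrogen was therefore expected to be the tighter of the two partial bonds, while the bond to oxygen was expected to stay more stretched. The forecaster also assumed that the furan would give up much of its ring stabilisation on addition, so that the energy released should be small. From that balance the saddle point was expected to sit in the middle of the path.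

On to the optimised saddle point, geometry before energy. At the carbon that bears sulfur, the structure has C1-N3 measuring 1.76 Å at the transition state. The forecast of 2.05 Å for C1-N3 was 0.29 Å too long. For scale, the finished bond appears as C1-N3 measuring 1.50 Å at the product end of the path. At the other end of the furan, the same saddle point has C2-O4 measuring 2.04 Å at the transition state. On this second distance, the forecast of 2.30 Å for C2-O4 was 0.26 Å too long. The completed bond there comes out as C2-O4 measuring 1.44 Å at the product end of the path.

How far along are the bonds in electronic terms? A convention to fix here: bond orders are Wiberg bond orders in the IAO basis and charges are IAO charges. C1-N3 stands at 68% of its change in bond order at the transition state, and C2-O4 stands at 45% of its change in bond order. On average the two forming bonds stand at 56% of their change in bond order. Where that puts the saddle point on the path: the blind forecast that the transition state would be central holds: the saddle point is central.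

Charge flow between the two molecules is worth a line for later: partner A has given up 0.31 e of charge at the transition state. The vibrational check on the stationary point returns a single imaginary frequency of 441i cm-1.

Last, the energies. Convention for these: what follows is electronic energy at B3LYP-D3(BJ)/def2-SVP in the gas phase wherever nothing else is named, with each barrier counted from the separated molecules. Across the whole step the calculation gives a -1.9 kcal/mol reaction energy in electronic energy between the separate, relaxed molecules of the two sides at B3LYP-D3(BJ)/def2-SVP in the gas phase. The climb to the saddle point amounts to an 18.3 kcal/mol barrier in electronic energy above the separated molecules at B3LYP-D3(BJ)/def2-SVP in the gas phase. The blind forecast of 12.0 kcal/mol for the barrier in electronic energy above the separated molecules at B3LYP-D3(BJ)/def2-SVP in the gas phase was 6.3 kcal/mol too low.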